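`C[C:9]1=[CH:4][CH2:6][C:11](C(=O)C(F)(F)F)=[CH:5][CH2:10]1`

A: The methyl group sits on C9 and the trifluoroacetyl group on C11 in `C[C:9]1=[CH:4][CH2:6][C:11](C(=O)C(F)(F)F)=[CH:5][CH2:10]1>>C[c:9]1[cH:4][cH:6][c:11](C(=O)C(F)(F)F)[cH:5][cH:10]1.[H][H]`. C9 is bonded to C10, which carries H10, and C11 is bonded to C6, which carries H6.

B: And what happens to those two hydrogens?

A: The step drawn here, read from left to right, is a loss of dihydrogen from a cyclohexa-1,4-diene to an arene. H6-C6 and C10-H10 break, and H6-H10 forms.

B: What would one expect from the structures alone, before any energy?

A: The forecaster reasoned that both breaking bonds would have to stretch a long way before the new bond and the finished ring paid anything back. It argued that the trifluoroacetyl group might trim the barrier slightly.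

B: And the balance of the whole reaction?

A: The forecaster judged that the gain from the arene ring would nearly cancel the cost of trading two bonds for one. It reasoned that both substituents would gain a little by conjugating with the finished ring. The forecaster concluded that the products should end somewhat below the reactant.

B: Now to the calculation. How high is the climb?

A: For everything that comes next, the level is ωB97M-V/def2-TZVP//B3LYP-D3(BJ)/def2-SVP in the gas phase, the energies are given in electronic energy and a barrier is counted from the reactant at its lowest located minimum, unless something else is named. The climb to the saddle point comes out as a barrier of 50.3 kcal/mol at ωB97M-V/def2-TZVP//B3LYP-D3(BJ)/def2-SVP in the gas phase, in electronic energy, above the reactant at its lowest located minimum. The blind forecast of 42.0 kcal/mol for the barrier in electronic energy above the reactant at its lowest located minimum at ωB97M-V/def2-TZVP//B3LYP-D3(BJ)/def2-SVP in the gas phase lies 8.3 kcal/mol under the calculated value.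

B: From where else can the count begin?

A: The minimum at the reactant end of the path is a starting point of its own, with a barrier of 50.3 kcal/mol at ωB97M-V/def2-TZVP//B3LYP-D3(BJ)/def2-SVP in the gas phase, in electronic energy, above the minimum at the reactant end of the path.

B: What do other levels make of these structures?

A: One set of structures, the saddle point and the minima on both sides as optimised at B3LYP-D3(BJ)/def2-SVP, gives a barrier in electronic energy above the reactant at its lowest located minimum in the gas phase of 46.4 kcal/mol at B3LYP-D3(BJ)/def2-SVP, 52.5 kcal/mol at M06-2X/6-31G(d), 46.6 kcal/mol at PBE0-D3(BJ)/def2-SVP, 51.7 kcal/mol at ωB97X-D/def2-TZVP and 50.3 kcal/mol at ωB97M-V/def2-TZVP. Set against the geometry's own level, from B3LYP-D3(BJ)/def2-SVP to M06-2X/6-31G(d)//B3LYP-D3(BJ)/def2-SVP the barrier, counted from the reactant at its lowest located minimum, rises by 6.1 kcal/mol; both barriers are in electronic energy in the gas phase. Next in that comparison, from B3LYP-D3(BJ)/def2-SVP to ωB97X-D/def2-TZVP//B3LYP-D3(BJ)/def2-SVP the barrier, counted from the reactant at its lowest located minimum, rises by 5.3 kcal/mol; both barriers are in electronic energy in the gas phase. Finally there, from B3LYP-D3(BJ)/def2-SVP to PBE0-D3(BJ)/def2-SVP//B3LYP-D3(BJ)/def2-SVP the barrier, counted from the reactant at its lowest located minimum, moves by 0.2 kcal/mol: the two values count as about the same; both barriers are in electronic energy in the gas phase.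

B: Does a continuum around the molecule shift the picture?

A: Going from the gas phase to a conductor-like polarizable continuum model of acetonitrile at B3LYP-D3(BJ)/def2-SVP, in electronic energy, moves the barrier, counted from the reactant at its lowest located minimum, by 0.0 kcal/mol: the two values count as about the same. With the other model of that solvent, going from the gas phase to the SMD (solvation model based on density) continuum model of acetonitrile at B3LYP-D3(BJ)/def2-SVP, in electronic energy, moves the barrier, counted from the reactant at its lowest located minimum, by 0.3 kcal/mol: the two values count as about the same. Turning to the second solvent, going from the gas phase to a conductor-like polarizable continuum model of toluene at B3LYP-D3(BJ)/def2-SVP, in electronic energy, moves the barrier, counted from the reactant at its lowest located minimum, by 0.0 kcal/mol: the two values count as about the same. In the remaining case, going from the gas phase to the SMD (solvation model based on density) continuum model of toluene at B3LYP-D3(BJ)/def2-SVP, in electronic energy, moves the barrier, counted from the reactant at its lowest located minimum, by 0.3 kcal/mol: the two values count as about the same.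

B: Where does the step lead?

A: The path has a reaction energy of 2.5 kcal/mol at ωB97M-V/def2-TZVP//B3LYP-D3(BJ)/def2-SVP in the gas phase, in electronic energy, between the minima at the two ends of the path. The separate molecules show a reaction energy of 3.7 kcal/mol at ωB97M-V/def2-TZVP//B3LYP-D3(BJ)/def2-SVP in the gas phase, in electronic energy, between the separate, relaxed molecules of the two sides. The optimising level has a reaction energy of -0.3 kcal/mol at B3LYP-D3(BJ)/def2-SVP in the gas phase, in electronic energy, between the minima at the two ends of the path. The blind forecast of -4.0 kcal/mol for the reaction energy in electronic energy between the separate, relaxed molecules of the two sides at ωB97M-V/def2-TZVP//B3LYP-D3(BJ)/def2-SVP in the gas phase lies 7.7 kcal/mol under the calculated value.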